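A: How high is the barrier for this ring?

B: Start from the drawing: `C1=C(C)[C@@H](CC1)NC(Nc1c(O)c([S:1](=O)([C:2]2([CH2:4][CH2:6][O:7][CH2:8][CH2:3]2)[CH2:5]CF)=O)c(Cl)cc1)=O`.

A: C2 sits in a saturated ring, C2-C3-C8-O7-C6-C4, with the ring oxygen O7 opposite C2. C3 and C4 flank C2, while C8 and C6 flank O7. C2 carries two groups: the sulfonyl S1, which leads to an aromatic ring bearing chlorine, hydroxyl and a urea that ends on a cyclopentene ring, and C5, the first carbon of a fluoroethyl chain.

B: The origin of energies and geometries is OrbMol v2, a neural network potential. The atoms of that saturated ring are the ones that move.

A: Where do the two groups on C2 point at the start, and where does the ring go?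

B: The step is a tetrahydropyran ring passing out of its chair. The chair is the one in which S1 on C2 is equatorial and C5 on C2 is axial. The path starts from this chair, which need not be the lower one. The two minima are a chair and a twist-boat.

A: How far does the ring pucker along the way?

B: The total pucker of the ring moves from 0.57 Å through 0.58 Å at the saddle to 0.76 Å. The potential was built to copy ωB97M-V with def2-TZVPD.

A: And the energies?

B: Counting starts at the first minimum, with gas-phase electronic energy. The path crosses a saddle point 10.0 kcal/mol above the start. The barrier belongs to one starting conformer. Counted from the start, the final form is 4.7 kcal/mol higher. That leaves 5.3 kcal/mol for the reverse step.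

A: Does the ring reach the other chair?

B: The opposite chair lies beyond this step and was not calculated.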